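At the reactant end of the path stands `CCOC[C:7](COCC)=[O+:9][O-:1]`. C7 carries two identical ethoxymethyl arms, each joined to it through a methylene carbon, and it is doubly bonded to O9. O9 bears a formal positive charge and is singly bonded to O1, which bears a formal negative charge. The atoms C7, O9 and O1 form an open chain, and O1 has one neighbour only.

The step as a whole is drawn as `CCOC[C:7](COCC)=[O+:9][O-:1]>>CCOC[C:7]1(COCC)[O:9][O:1]1`. As drawn, from left to right, this step is a closure of a carbonyl oxide to a dioxirane. On the product side neither ring oxygen bears a formal charge, and the drawing holds a three-membered ring of one carbon and two oxygens. C7 now has four neighbours, the two methylene carbons, O9 and O1, where it had three on the reactant side. Comparing the two sides, C7-O1 forms, and C7-O9 drops to a single bond. The ether oxygens and the ethyl ends of the arms take part in neither change. The same atoms stand on both sides, and both arms are drawn alike on the two sides.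

For the path itself, energies are given in electronic energy at B3LYP-D3(BJ)/def2-SVP in the gas phase, unless something else is named, and a barrier is counted from the minimum at the reactant end of the path. Along it, the bond orders are of Wiberg's kind, in the IAO basis. The pair to look at is C7 and O1, the two atoms of the new bond. For this pair, 2% into the stretch of the path in which the bonds change, the electronic energy at B3LYP-D3(BJ)/def2-SVP in the gas phase stands at 20.9 kcal/mol above the minimum at the reactant end of the path; C7-O1 is 2.02 Å long (bond order 0.34).

Where does the transition state lie? The transition state comes at 9% of the stretch of the path in which the bonds change. How high does it stand above the reactant end of the path? The climb comes out as a 21.1 kcal/mol barrier in electronic energy above the minimum at the reactant end of the path at B3LYP-D3(BJ)/def2-SVP in the gas phase. Beside it stands a 19.6 kcal/mol barrier in electronic energy above the minimum at the reactant end of the path at ωB97M-V/def2-TZVP//B3LYP-D3(BJ)/def2-SVP in the gas phase. How far has the bond change come at the transition state? Judged by how far the bond change has come at the transition state, 13% (under 40% early, over 60% late), the transition state is early; the per cent of the stretch says where it lies on the way, which is another measure. Along the path the bonds change in one stage.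

What has become of the C7-O1 distance further along the stretch? 25% into the stretch of the path in which the bonds change, the electronic energy at B3LYP-D3(BJ)/def2-SVP in the gas phase stands at 19.7 kcal/mol above the minimum at the reactant end of the path; C7-O1 is 1.90 Å long (bond order 0.50). At 25% of that stretch the path is not yet at its end: the energy there lies 40.2 kcal/mol above the minimum at the product end of the path. The calculation gives a -20.5 kcal/mol reaction energy in electronic energy between the minima at the two ends of the path at B3LYP-D3(BJ)/def2-SVP in the gas phase. Where along the stretch is C7-O1 half changed? C7-O1 is half changed at 40% of the stretch of the path in which the bonds change.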